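Look at the drawing with me, and begin with the groups around the atoms that react: `c1coc([C:1]2=[CH:2][CH2:5][C:4](=[O:8])[CH2:9]2)c1>>[O+:8]#[C-:4].c1coc([C:1]([CH:2]=[CH2:5])=[CH2:9])c1`. What do you see at C4? It is a carbonyl carbon, double-bonded to O8, and its two ring neighbours, C5 and C9, are both methylene groups. The step drawn here, read from left to right, is a cheletropic loss of carbon monoxide from a cyclic ketone to a diene.

The reactant is a five-membered ring ketone. Where is its carbon-carbon double bond? It lies between C1 and C2, with C1 joined to C9 and C2 joined to C5. C1 carries a furan ring, attached through the furan carbon next to the furan oxygen, and C2 carries one hydrogen. Which bonds are lost? C5-C4 breaks and C9-C4 breaks, both at the carbonyl carbon. C4 and O8 leave as carbon monoxide, drawn with a triple bond between them, a formal minus charge on C4 and a formal plus charge on O8. What becomes of the four carbons left behind? C5-C2 rises to a double bond, C1-C9 rises to a double bond, and C2-C1 drops to a single bond. The diene's chain runs C9, C1, C2, C5.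

The geometries are those optimised in the gas phase, and a solvent model enters by single-point energies on them; barriers are heights above the reactant at its lowest located minimum; every barrier here is an electronic energy at B3LYP-D3(BJ)/def2-SVP. This step has a barrier of 54.1 kcal/mol in the gas phase and one of 55.3 kcal/mol in a conductor-like polarizable continuum model of toluene, a shift of +1.2 kcal/mol with the change of medium. With 453 steps of this class counted, a median shift of +1.1 kcal/mol is found, and a span of +0.6 kcal/mol to +1.4 kcal/mol for eight of ten; this step belongs to those counted and lies within that span. When a further step of the class is taken up, the estimate of the barrier in the conductor-like model of toluene is the value in the gas phase plus 1.1 kcal/mol; that estimate has a margin of 0.5 kcal/mol, the farthest that the span runs from its median; what the margin covers is the shift's spread among the counted steps, not a model's error. On the present step 54.1 kcal/mol plus 1.1 kcal/mol comes out at 55.2 kcal/mol; in the conductor-like model of toluene the calculation finds 55.3 kcal/mol, a distance of 0.1 kcal/mol, inside the margin; had nothing been added, 1.2 kcal/mol would lie between the two.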